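Which bonds are new and which are gone, and what does the product look like, in the step `O=c1o[cH:9][cH:2][cH:4][cH:1]1.CC/[CH:6]=[CH:8]/C=O>>CC[C@H:6]1[C@H:9]2OC(=O)[C@H:1]([CH:4]=[CH:2]2)[C@@H:8]1C=O`? The step drawn here, read from left to right, is a Diels-Alder reaction of a 2-pyrone with an alkene.

The reacting atoms of the pyrone are C9 and C1: C9 is bonded to the ring oxygen, and C1 to the carbon of the ring carbonyl group. The reacting atoms of the alkene are C6, which bears an ethyl group, and C8, which bears an aldehyde group. Each of these four atoms carries one hydrogen. The pyrone is a six-membered ring of five carbons and one oxygen. The alkene is a chain of five carbons that ends in its aldehyde group.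

On the product side, C1-C8 forms and C9-C6 forms. C2-C9 drops to a single bond, C1-C4 drops to a single bond, C8-C6 drops to a single bond, and C4-C2 rises to a double bond. The product is a bridged bicycle with C9 and C1 as its bridgeheads, linked by three two-atom bridges: the ring oxygen with the carbonyl carbon, C2 with C4, and C6 with C8. C6, C9, C1 and C8 are each drawn as stereocentres.

The two levels differ in how the energy is computed, not in the structures: the geometries are those of B3LYP-D3(BJ)/def2-SVP; by reaction energy is meant the difference between the separate, relaxed molecules of the two sides; all energies are electronic energies in the gas phase. From B3LYP-D3(BJ)/def2-SVP to ωB97M-V/def2-TZVP this step's reaction energy goes from -21.6 kcal/mol to -26.8 kcal/mol: a shift of -5.2 kcal/mol. For this class (317 counted steps), shifts run from -6.4 kcal/mol to -4.2 kcal/mol in eight cases of ten, with a median of -5.2 kcal/mol; this step, one of those counted, lies inside that span. For a further step in this class, the class's rule gives that step's reaction energy at ωB97M-V/def2-TZVP as the one at B3LYP-D3(BJ)/def2-SVP less 5.2 kcal/mol, give or take 1.2 kcal/mol (how far that span reaches from its median); what the margin covers is the shift's spread among the counted steps, not the error of either level. On this step -21.6 kcal/mol less 5.2 kcal/mol gives -26.8 kcal/mol, which is the value computed at ωB97M-V/def2-TZVP to the tenth.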